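`[CH2:7]=[O+:1][O-:6].CO[C:3]1=[CH:4]CCCC1=O>>CO[C@@:3]12C(=O)CCC[C@@H:4]1[O:6][O:1][CH2:7]2`

`[CH2:7]=[O+:1][O-:6].C[C:3]1=[CH:4]CCCC1=O>>C[C@@:3]12C(=O)CCC[C@@H:4]1[O:6][O:1][CH2:7]2`

One class holds both reactions shown: taken from left to right as drawn, either one is a 1,3-dipolar cycloaddition of a carbonyl oxide to an alkene.

Single change between the two: the methoxy member has a methoxy group on C3, the methyl member a methyl group on that same atom. Left-hand side, for both members: two separate molecules. One is the carbonyl oxide, with C7 double-bonded to O1, O1 singly bonded to O6, a formal plus charge on O1 and a formal minus charge on O6. The other is a six-membered ring ketone. Its ring double bond is C3-C4, and the ketone carbon is bonded to C3. Right-hand side, for both members: one neutral molecule, in which a five-membered ring with two adjacent oxygens is fused to the six-membered ring. Two bonds form: C7-C3 and O6-C4. The new ring runs C3, C7, O1, O6, C4. C3-C4 drops to a single bond, C7-O1 drops to a single bond, and the two formal charges are gone. On each side the changed group sits directly on C3, one of the atoms whose bonds change. On the right-hand side C3 is bonded to C4, C7, the ketone carbon and that group.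

The four reaction energies are electronic energies, computed for the gas phase; two reaction energies within 1.0 kcal/mol of each other are too close to call; otherwise the more negative one is named as the lower; the four numbers rest on the structures optimised at B3LYP-D3(BJ)/def2-SVP; both reaction energies are defined alike: the difference between the separate, relaxed molecules of the two sides, with the left-hand side subtracted.

Taken at B3LYP/def2-SVP, the reaction energy is -53.5 kcal/mol in the methoxy member's case and -55.4 kcal/mol in the methyl member's, so that the methyl member lies 1.9 kcal/mol lower.

The methoxy member has a reaction energy of -60.2 kcal/mol at B3LYP-D3(BJ)/def2-SVP, the methyl member one of -61.8 kcal/mol; the methyl member's reaction energy is the lower of the two, by 1.6 kcal/mol.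

The methyl member's reaction energy less the methoxy member's equals the energy of an exchange on paper, in which the methyl member's reaction runs forwards and the methoxy member's backwards.

Between B3LYP/def2-SVP and B3LYP-D3(BJ)/def2-SVP the shifts in reaction energy are -6.7 kcal/mol for the methoxy member, -6.4 kcal/mol for the methyl member; that takes the difference from -1.9 kcal/mol to -1.6 kcal/mol: a change of 0.3 kcal/mol.

Within the class (196 counted pairs from 175 reactions), the median sizes are 5.0 kcal/mol for the shift of a reaction energy and 0.3 kcal/mol for the change of a difference; in eight pairs out of ten the change stays at 0.7 kcal/mol or less; a lower member is named at B3LYP/def2-SVP in 127 pairs; at B3LYP-D3(BJ)/def2-SVP that member stays lower in 123, gives way in none, and the call is too close in 4; that count includes this pair.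

For one more pair from the class, the difference at B3LYP/def2-SVP is kept as the estimate at B3LYP-D3(BJ)/def2-SVP, with 0.7 kcal/mol either way covering eight cases out of ten; the lower member stays the lower in 123 of 127 pairs that can be ranked; one reaction energy alone shifts by 5.0 kcal/mol in the median, at least double the 0.3 kcal/mol of a difference; agreement between the two settings is counted; the accuracy of either level is a separate matter.

The rule, applied to this pair, misses by 0.3 kcal/mol, within the 0.7 kcal/mol allowed; at B3LYP/def2-SVP as at B3LYP-D3(BJ)/def2-SVP, the lower reaction energy belongs to the methyl member.

How often such an estimate holds was counted on some computed cases of the class; for further cases it may hold less often.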